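The drawing comes first: `C1[C@@H](OC(C)C)[C@H](NC(C)=O)[C@H](C=C)CC=1[C:6]([O-:4])=O.C[CH2:1][Br:3]>>C[CH2:1][O:4][C:6](=O)C1C[C@H]([C@@H](NC(C)=O)[C@H](OC(C)C)C=1)C=C.[Br-:3]`. O4 sits on C6, the carboxylate carbon. C6 stands on an alkene carbon of a six-membered ring. C1 is a methylene carbon. It carries a methyl group and Br3. The ring also bears vinyl, ether and amide groups. None of them stands on the ring carbon that bears C6.

Now the bonds. O4-C1 forms. C1-Br3 breaks. In the reactants O4 carries the negative charge. In the products Br3 carries it. In kind, the step is a substitution of halide by a carboxylate.

What would one expect from these structures? The forecaster reasoned that the carboxylate was a delocalised and fairly weak nucleophile. The forecaster thought ion-dipole attraction would hold the two partners fairly firmly. It expected that hold to add to the climb. The forecaster reasoned that the methyl group on C1 would add to the barrier as well. It assumed that the amide, ether and vinyl groups would matter little. The forecaster reasoned that bromide was a good leaving group. It pictured a stretched carbon-bromine bond and a carbon-oxygen bond well above its final length.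

I go to the saddle point. The optimised structure has 2.06 Å for O4-C1 and 2.46 Å for C1-Br3 at the saddle. I set beside that C1-Br3 measuring 1.98 Å at the path's start and O4-C1 measuring 1.46 Å at the product end. On the carbon-oxygen distance, the blind forecast of 2.02 Å for O4-C1 at the transition state proved 0.04 Å too short. The forecast of 2.38 Å for C1-Br3 ended up 0.08 Å too short.

I want bond orders next. GFN2-xTB supplied charges and Wiberg bond orders. I find O4-C1 with a bond order of 0.30 in the transition structure and C1-Br3 with a bond order of 0.53. Inside the carboxylate, the computation gives C6-O4 with a bond order of 1.39.

Which partner gives electrons? The substrate has given up charge at the transition state, and the bromoethane has taken up charge at the transition state.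

Last question: how high is the climb? For energies, the scale is gas-phase free energy (Grimme's treatment of low modes, 1 atm and 298 K), from the complex of both partners, where nothing else is named. Behind both energies and geometries stands OrbMol v2, a neural network potential. The calculation lands on a barrier that comes to 16.0 kcal/mol. The blind forecast of 21.0 kcal/mol for the barrier turned out 5.0 kcal/mol too high. One starting conformer underlies the barrier. The potential aims to copy ωB97M-V in def2-TZVPD.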